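The forecaster thought first of the terminal alkene of the substrate and of the nitrile oxide as the two reacting groups. The reaction as drawn is `c1(-n2nc3c(c(n[nH]c3=O)N)c2-c2oc3ccc(Cl)cc3c2C)ccc(cc1)NC([CH:9]=[CH2:2])=O.c1(ccc([C:6]#[N+:5][O-:1])cc1)F>>c1(-c2n(-c3ccc(cc3)NC([C@H:9]3[O:1][N:5]=[C:6](c4ccc(cc4)F)[CH2:2]3)=O)nc3c(=O)[nH]nc(c23)N)c(C)c2cc(Cl)ccc2o1`. This is a cycloaddition of a nitrile oxide to a terminal alkene. In the substrate, C9 carries the amide carbonyl and C2 is the terminal carbon. In the nitrile oxide, C6 carries the fluorophenyl ring and is bonded to N5, which is bonded to O1. Two bonds form, C2-C6 and C9-O1, while C2-C9 becomes a single bond and C6-N5 drops from a triple to a double bond. In the product, C9, C2, C6, N5 and O1 are joined in one ring.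

The forecaster was given the structures, the changing bonds, the method and the questions, and no number. The forecaster reasoned that carbon-carbon bonding should be the stronger interaction at the transition state. It expected the unsubstituted terminal carbon to favour that bond too. C2-C6 should therefore be shorter than C9-O1. The forecaster reasoned that the carbonyl on C9 should polarise the alkene and lower its acceptor orbital. That effect should bring the barrier below that of a plain alkene. The forecaster thought fluorine's withdrawing and donating effects would nearly cancel. It expected the bending of the nitrile oxide at C6 and N5 to be the main cost of the barrier. The large substrate should add dispersion contact with the aryl ring of the nitrile oxide. The amide hydrogen might interact weakly with the negative charge developing on O1. The forecaster reasoned that both contacts should stabilise the transition state in an electronic energy. It judged that these effects together gave its figure for the barrier. The forecaster reasoned that a strongly exothermic step should have an early transition state. It expected both forming bonds to be long there.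

The source of geometries and energies is OrbMol v2, a neural network potential. The potential was built to copy ωB97M-V/def2-TZVPD. Geometries and energies both include a correction from a small network trained on like steps at the potential's target DFT level. As a convention, barriers count from the separated molecules, as gas-phase electronic energy. The calculation yields a barrier that comes to 9.5 kcal/mol, and the blind forecast of 9.0 kcal/mol for the barrier lay 0.5 kcal/mol too low. The step as a whole comes with a reaction energy of -52.5 kcal/mol between the separate, relaxed molecules of both sides. The barrier comes from one starting conformer.

For the bonds, charges and Wiberg bond orders stem from GFN2-xTB. The two new bonds appear with C2-C6 with a bond order of 0.29 at the saddle point and C9-O1 with a bond order of 0.18. The same structure has C2-C9 with a bond order of 1.64, C6-N5 with a bond order of 2.06 and N5-O1 with a bond order of 1.39. Of the two new bonds in their final form, the calculation finds C2-C6 at 1.51 Å at the path's end and C9-O1 at 1.43 Å at the end of the path. The optimised saddle point shows a C2-C6 length of 2.12 Å in the transition structure, and the forecast of 2.24 Å for C2-C6 came out 0.12 Å too long. Its other new bond appears as C9-O1 at 2.29 Å in the transition structure; the forecast of 2.40 Å for C9-O1 ended up 0.11 Å too long. The drawing leaves out a hydrogen bond from a hydrogen on nitrogen to O1, present at the start and at the end.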